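A: In `CO[C:2]1=[C:5](C(=O)N(C)C)[C@@H:1]2CC[C@H:6]1[C:7]2=[O:9]>>CO[C:2]1=[CH:6]CC[CH:1]=[C:5]1C(=O)N(C)C.[C-:7]#[O+:9]`, the carbonyl carbon C7 bridges C1 and C6, each of which carries one hydrogen. One link between those two carbons is a pair of methylene carbons. The other is C5 and C2, joined by a double bond: C5, bonded to C1, bears the dimethylamide group, and C2, bonded to C6, bears the methoxy group.

B: Then both substituted alkene carbons sit next to the carbons holding C7. What has to change?

A: C1-C7 breaks and C6-C7 breaks, and C7 departs with O9 as carbon monoxide. C1-C5 rises to a double bond, C2-C6 rises to a double bond, C7-O9 rises to a triple bond, and C5-C2 drops to a single bond. What remains is a six-membered ring carrying the same two groups. The step drawn here, read from left to right, is a cheletropic loss of carbon monoxide from a cyclic ketone to a diene.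

B: Two bonds to one carbon, then. Do they stretch alike on the way to the saddle point? Give me the lengths.

A: The calculation starts from a C1-C7 distance of 1.54 Å at the reactant end of the path and a C6-C7 distance of 1.56 Å. The optimised saddle point has C1-C7 at 1.96 Å and C6-C7 at 2.28 Å at the transition state. For what comes next, charges are IAO charges and bond orders are Wiberg bond orders in the IAO basis, at B3LYP-D3(BJ)/def2-SVP.

B: How far has each breaking bond come, then?

A: C1-C7 stands at 50% of its change in bond order at the transition state, and C6-C7 stands at 67% of its change in bond order. C6-C7 is further along than C1-C7 at the transition state.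

B: Which bond carries the motion in the mode that crosses the saddle point?

A: The structure has a single imaginary frequency of 493i cm-1. Of the stretching of the two breaking bonds in the imaginary mode, C1-C7 makes up 72%.

B: And the ring bonds that have to shift?

A: The saddle point has C1-C5 with a bond order of 1.32 at the transition state, C2-C6 with a bond order of 1.40 and C5-C2 with a bond order of 1.26.

B: Does the departing carbon keep its charge?

A: The calculation places C7 with a charge of 0.40 e at the reactant end of the path and C7 with a charge of 0.20 e at the transition state.

B: Where on the path does all this stand?

A: The transition state is central, and the path runs in one stage.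

B: How high is the pass?

A: Unless the sentence names something else, read every energy as enthalpy at ωB97X-D/def2-SVP on geometries from B3LYP-D3(BJ)/def2-SVP in the gas phase and every barrier as measured from the reactant at its lowest located minimum. One set of structures, the saddle point and the minima on both sides as optimised at B3LYP-D3(BJ)/def2-SVP, gives a barrier in enthalpy above the reactant at its lowest located minimum in the gas phase of 32.1 kcal/mol at B3LYP-D3(BJ)/def2-SVP, 32.5 kcal/mol at M06-2X/def2-TZVP, 35.1 kcal/mol at ωB97M-V/def2-TZVP, 37.5 kcal/mol at ωB97X-D/def2-TZVP and 40.0 kcal/mol at ωB97X-D/def2-SVP.

B: And where does the step end?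

A: It closes with a reaction energy of 12.3 kcal/mol at ωB97X-D/def2-SVP//B3LYP-D3(BJ)/def2-SVP in the gas phase, in enthalpy, between the separate, relaxed molecules of the two sides. For steps of this kind the more reliable ωB97M-V/def2-TZVP puts the reaction energy about 9 kcal/mol lower than ωB97X-D/def2-SVP does, which would make it about +3 kcal/mol in enthalpy for this step.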